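Start with the bonds to be made and broken in `CC(C)C/[N:9]=[C:7](\C)[N:4]=[N+:3]=[N-:1]>>CC(C)C[n:9]1[c:7](C)[n:4][n:3][n:1]1`. The step drawn here, read from left to right, is an azide-tetrazole ring closure. N9-N1 is the one new bond that has to be made, and no bond in the drawing comes apart. N9-C7 and N4-N3 drop to single bonds and C7-N4 rises to a double bond. Both ends of the new bond lie in the same molecule, so the step has a single reactant and a single product. The reactant is an open chain. C7 carries a methyl group, N9 through a double bond and N4 through a single bond. N9 carries an isobutyl group, joined through its methylene end. N4 opens the azide group, a chain of three nitrogens, N4, N3 and N1, drawn with the plus charge on N3 and the minus charge on N1. The product has a five-membered ring of one carbon and four nitrogens, drawn with no formal charge. In it N9 bears C7, N1 and the isobutyl group, and N1, the old minus end of the azide group, bears N3 and N9. On geometries from B3LYP-D3(BJ)/def2-SVP throughout: electronic energies in the gas phase, with barriers from the reactant at its lowest located minimum. The barrier of this step: 17.1 kcal/mol at M06-2X/def2-TZVP; 14.2 kcal/mol at ωB97M-V/def2-TZVP; the move, -2.9 kcal/mol. In its class 430 steps are computed alike, median move -3.4 kcal/mol; eight of ten of those steps lie between -3.6 kcal/mol and -2.9 kcal/mol: this step lies at the upper edge of that span. The class's median added to the barrier at M06-2X/def2-TZVP estimates the barrier at ωB97M-V/def2-TZVP for a next step computed alike, 0.5 kcal/mol being the allowance: of the steps counted, eight of ten or more bear that out. This step's own barriers, 17.1 kcal/mol at M06-2X/def2-TZVP and 14.2 kcal/mol at ωB97M-V/def2-TZVP, differ by 2.9 kcal/mol; the median puts the sum at 13.7 kcal/mol, a distance of 0.5 kcal/mol: within the allowance. The 430 steps counted include this step.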